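Which bonds change in `COc1ccc([Se@:5](=[O:9])[C@H:2](C)[CH3:8])cc1>>COc1ccc([Se:5][OH:9])cc1.C[CH:2]=[CH2:8]`, and how high is the barrier of that step?

In the reactant, Se5 bears three groups: a benzene ring with a methoxy group opposite the selenium, a double bond to O9, and the carbon C2. C2 bears one hydrogen and two methyl groups, and the carbon of one of these is C8, which holds the transferring hydrogen H8.

The step drawn here, read from left to right, is a selenoxide syn elimination.

No second reagent is drawn, and no atom carries a formal charge. H8 and O9 belong to one molecule, linked through the chain of C8, C2 and Se5. Two bonds break, H8-C8 and C2-Se5, and one forms, H8-O9, which carries H8 from carbon to oxygen within that chain. One molecule becomes two. In `COc1ccc([Se:5][OH:9])cc1`, Se5 now bears a hydroxyl group, with a single link to O9 in place of the drawn double bond. In `[CH2:8]=[CH:2]C`, C8-C2 rises to a double bond, with C8 now a methylene end.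

Electronic energies in the gas phase, barriers from the reactant at its lowest located minimum; both levels on geometries from B3LYP-D3(BJ)/def2-SVP.

+8.3 kcal/mol: by so much this step's barrier moves from B3LYP-D3(BJ)/def2-SVP, 18.1 kcal/mol, to ωB97M-V/def2-TZVP, 26.4 kcal/mol.

Over 67 steps of the class, computed alike, that change has a median of +7.8 kcal/mol; its middle eight tenths run from +6.2 kcal/mol to +9.2 kcal/mol: this step lies inside that span.

What carries over to a next step computed alike is the barrier at B3LYP-D3(BJ)/def2-SVP plus the class's median, with an allowance of 1.6 kcal/mol, as an estimate of the barrier at ωB97M-V/def2-TZVP: eight of ten or more of the counted steps lay inside.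

Taken as it is, this step's barrier at B3LYP-D3(BJ)/def2-SVP misses the one at ωB97M-V/def2-TZVP by 8.3 kcal/mol; once the median is added the distance is 0.5 kcal/mol (the sum: 25.9 kcal/mol): within the allowance.

This step is itself among the 67 steps counted.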